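I start with what is drawn. The reactant is `O=[CH:8][O:7][CH2:9][CH2:4][CH3:2]`. C8 is a formyl carbon: it carries its own hydrogen, a carbonyl oxygen and the ester oxygen O7. O7 is joined to the methylene C9. C9 is joined to the methylene C4. C4 is joined to C2, the methyl end, and H2 is one of its hydrogens. I count the loop: H2, C2, C4, C9, O7, C8. Six atoms, so the reacting atoms can form a six-membered ring.

Now the products: `[CH2:2]=[CH2:4]`, `[O:7]=[CH2:9]` and `O=[CH2:8]`. I read off the changes. C8-H2 forms. C2-H2 breaks. C4-C9 breaks. O7-C8 breaks. C2-C4 rises to a double bond. C9-O7 rises to a double bond. Three pieces come out of one chain.

What would one expect from the structures alone? The forecaster reasoned that three single bonds are given up for one new single bond and two new pi bonds. It reasoned that the step should therefore be strongly uphill. So it expected a late transition state, with the hydrogen largely handed over at the saddle. On the height, the forecaster argued that giving up a carbon-carbon bond should cost more than an ordinary ester elimination, and it guessed a barrier on that ground. On the sequence, the forecaster thought that the hydrogen transfer would act as the trigger and would weaken O7-C8 directly. It judged O7-C8 to be polar and, mistakenly, weaker (an ester's acyl C-O bond is in fact stronger than an alkyl C-C bond), so it expected O7-C8 to give way before C4-C9. From that order the forecaster concluded that the path would run in two stages through one saddle.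

Now I walk the path. Two conventions. On the energies: energies are given in electronic energy at B3LYP-D3(BJ)/def2-SVP in the gas phase, unless something else is named, and a barrier is counted from the minimum at the reactant end of the path. On the bonds: the bond orders are of Wiberg's kind, in the IAO basis.

I stop on the way up and look at all four bonds of the loop. The calculation gives this situation: at 23% of the stretch of the path in which the bonds change the electronic energy at B3LYP-D3(BJ)/def2-SVP in the gas phase is 52.1 kcal/mol above the minimum at the reactant end of the path, with C8-H2 at 1.72 Å (bond order 0.09), C2-H2 at 1.11 Å (0.85), C4-C9 at 1.96 Å (0.86), O7-C8 at 1.54 Å (0.89).

Next I want the top. I look at where H2 stands between its two carbons, and at the two heavy-atom bonds. The calculation finds that at 54% of that stretch the energy is 91.5 kcal/mol, with C8-H2 at 1.23 Å (bond order 0.64), C2-H2 at 1.61 Å (0.25), C4-C9 at 2.19 Å (0.36), O7-C8 at 1.74 Å (0.48).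

That point is the saddle. The climb comes out as a barrier of 91.5 kcal/mol in electronic energy above the minimum at the reactant end of the path at B3LYP-D3(BJ)/def2-SVP in the gas phase. With the second functional on the same geometry the calculation gives a barrier of 98.0 kcal/mol in electronic energy above the minimum at the reactant end of the path at ωB97M-V/def2-TZVP//B3LYP-D3(BJ)/def2-SVP in the gas phase. On the height: the blind forecast of 64.0 kcal/mol for the barrier in electronic energy above the minimum at the reactant end of the path at B3LYP-D3(BJ)/def2-SVP in the gas phase came out 27.5 kcal/mol too low.

Where does the saddle lie? On that question, the blind forecast that the transition state would be late holds: judged by how far the bond changes have come, the transition state is late.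

Do the bonds go one by one? For the hydrogen's old bond and the ester bond, the calculation finds that along the path C2-H2 and O7-C8 change together. On the sequence of the two heavy-atom bonds: the blind forecast that O7-C8 would change before C4-C9 along the path has the numbers leaning against it: they put C4-C9 ahead at the saddle, though not by enough on every measure for a firm call. On the shape of the path: the forecast that the path would run in two stages does not hold: the path has a single stage.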